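Notes for later: one diene, one aldehyde, four ways to join them. Start with the drawing. The diene `C[C:9]1=[CH:2]C[CH:3]=[CH:5]1` is a five-membered ring with a methyl group on C9. C9 is double-bonded to C2, C5 is double-bonded to C3, and C9 and C5 are joined to each other. The two ends of the diene are C2 and C3, linked through the ring's methylene carbon. C2 has the methyl-bearing carbon right beside it, and C3 has C5, which carries only a hydrogen. The aldehyde `CC(=O)OC[CH:1]=[O:6]` has C1 double-bonded to O6, and C1 carries the acetoxymethyl group.

Now the fork. In the meta paths C2-C1 forms and C3-O6 forms, drawn here for the exo case: `C[C:9]1=[CH:2]C[CH:3]=[CH:5]1.CC(=O)OC[CH:1]=[O:6]>>CC(=O)OC[C@H:1]1[C@H:2]2C[C@H:3]([CH:5]=[C:9]2C)[O:6]1`. In the para paths C3-C1 forms and C2-O6 forms, drawn here for the endo case: `C[C:9]1=[CH:2]C[CH:3]=[CH:5]1.CC(=O)OC[CH:1]=[O:6]>>CC(=O)OC[C@@H:1]1[C@H:3]2C[C@H:2]([C:9](C)=[CH:5]2)[O:6]1`. On every path C1-O6 drops to a single bond, C2-C9 and C5-C3 drop to single bonds, and C9-C5 rises to a double bond. At the transition state the reacting atoms form a ring of six atoms. Exo meta and endo meta share their new bonds, and so do endo para and exo para, and the names tell each pair apart. The exo meta path ends at `CC(=O)OC[C@@H]1O[C@H]2C=C(C)[C@@H]1C2`, the endo meta path at `CC(=O)OC[C@@H]1O[C@@H]2C=C(C)[C@H]1C2`.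

The forecaster reasoned that the methyl group on C9 would push electron density onto the neighbouring end C2. It reasoned that C1 would be the electrophilic site of the aldehyde and O6 the nucleophilic one. The meta paths should therefore pair C2 with C1, the best combination of the four. The para paths should sit noticeably higher, since they would pair C2 with O6. For the meta pair the forecaster thought that weak contact between the ester oxygens and the diene would put endo slightly below exo. For the para pair the forecaster thought that the endo form would swing the acetoxymethyl group into the methyl group and that exo would avoid this. The forecaster expected that the barriers would run endo meta, exo meta, exo para, endo para.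

Energies are given in electronic energy at ωB97M-V/def2-TZVP//B3LYP-D3(BJ)/def2-SVP in the gas phase and a barrier is counted from the separated molecules, unless something else is named. On the ordering of the four paths, the blind forecast that the barriers would rise in the order the endo meta path, the exo meta path, the exo para path and the endo para path does not hold: in rising order of the barrier in electronic energy above the separated molecules at ωB97M-V/def2-TZVP//B3LYP-D3(BJ)/def2-SVP in the gas phase: the endo meta path, 16.6 kcal/mol; the exo meta path, 18.1 kcal/mol, and the endo para path, 18.2 kcal/mol, about the same; the exo para path, 20.0 kcal/mol.

Now the meta pair on its own. The endo meta path is favoured over the exo meta path, of the paths computed, and the barrier in electronic energy above the separated molecules at ωB97M-V/def2-TZVP//B3LYP-D3(BJ)/def2-SVP in the gas phase of the exo meta path lies 1.5 kcal/mol above that of the endo meta path. Beside the endo meta path stands its para counterpart: the barrier in electronic energy above the separated molecules at ωB97M-V/def2-TZVP//B3LYP-D3(BJ)/def2-SVP in the gas phase of the endo para path lies 1.6 kcal/mol above that of the endo meta path. Across the series the calculation has a range of 3.4 kcal/mol between the lowest and the highest value of the barrier in electronic energy above the separated molecules at ωB97M-V/def2-TZVP//B3LYP-D3(BJ)/def2-SVP in the gas phase in the series.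

What do the four transition states look like? By bond order is meant the Wiberg bond order in the IAO basis, by charge the IAO charge, at B3LYP-D3(BJ)/def2-SVP. The transition state is central in all four paths.

Take the exo meta path. The two forming bonds have made 43% of their change in bond order on average at the transition state of the exo meta path, alongside a synchronicity of 0.73 at the transition state of the exo meta path. For its pair of new bonds, at the transition state of the exo meta path, C3-O6 is less advanced than C2-C1. Its charges include a charge of -0.15 e on C2 at the transition state of the exo meta path, a charge of 0.15 e on C1 and a charge of -0.50 e on O6.

Next the endo para path. The two forming bonds have made 44% of their change in bond order on average at the transition state of the endo para path, alongside a synchronicity of 0.79 at the transition state of the endo para path. Here C3-C1 is further along than C2-O6 at the transition state of the endo para path. Its charges include a charge of -0.15 e on C3 at the transition state of the endo para path, a charge of 0.14 e on C1 and a charge of -0.48 e on O6.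

Then the endo meta path. The two forming bonds have made 44% of their change in bond order on average at the transition state of the endo meta path, alongside a synchronicity of 0.78 at the transition state of the endo meta path. Again C2-C1 is further along than C3-O6 at the transition state of the endo meta path. Its charges include a charge of -0.15 e on C2 at the transition state of the endo meta path, a charge of 0.15 e on C1 and a charge of -0.48 e on O6.

Finally the exo para path. The two forming bonds have made 44% of their change in bond order on average at the transition state of the exo para path, alongside a synchronicity of 0.79 at the transition state of the exo para path. Here too C3-C1 is further along than C2-O6 at the transition state of the exo para path. Its charges include a charge of -0.14 e on C3 at the transition state of the exo para path, a charge of 0.14 e on C1 and a charge of -0.49 e on O6.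

Then the two sides of the reaction. In rising order of the reaction energy in electronic energy between the separate, relaxed molecules of the two sides at ωB97M-V/def2-TZVP//B3LYP-D3(BJ)/def2-SVP in the gas phase: the endo meta path, -14.8 kcal/mol, and the endo para path, -14.8 kcal/mol, and the exo meta path, -14.4 kcal/mol, and the exo para path, -14.1 kcal/mol, about the same.

Last comes a second set of barriers: the calculation has a barrier on the endo meta path of 12.3 kcal/mol in electronic energy above the separated molecules at B3LYP-D3(BJ)/def2-SVP in the gas phase and a barrier on the exo meta path of 14.2 kcal/mol in electronic energy above the separated molecules at B3LYP-D3(BJ)/def2-SVP in the gas phase. Beside them stand a barrier on the endo para path of 13.5 kcal/mol in electronic energy above the separated molecules at B3LYP-D3(BJ)/def2-SVP in the gas phase and a barrier on the exo para path of 15.9 kcal/mol in electronic energy above the separated molecules at B3LYP-D3(BJ)/def2-SVP in the gas phase.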